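`c1coc(-[c:1]2[n:2][n:11][cH:5][n:10][n:4]2)n1.COC[C:7](C)=[CH2:8]`

You have two bonds to make in this step, C5-C7 and C1-C8: `c1coc(-[c:1]2[n:2][n:11][cH:5][n:10][n:4]2)n1.COC[C:7](C)=[CH2:8]>>COC[C@@:7]1(C)[C@H:5]2[N:11]=[N:2][C@:1](c3ncco3)([N:4]=[N:10]2)[CH2:8]1`. As drawn, from left to right, this step is a Diels-Alder reaction of an azine with an alkene or allene. Start with the left side. `[cH:5]1[n:11][n:2][c:1](-c2ncco2)[n:4][n:10]1` is a six-membered ring of four nitrogens and two carbons, and those two carbons, C1 and C5, stand opposite each other across the ring. C1 carries a five-membered ring holding one oxygen and one nitrogen, while C5 carries a hydrogen. What does the partner bring? `[CH2:8]=[C:7](C)COC` has a carbon-carbon double bond, C7-C8, with C8 as a methylene end and C7 bearing a methyl and a methoxymethyl group. So C7 goes to C5 and C8 goes to C1. No bond has to break outright, yet the drawing asks for more than the two new bonds. C7-C8 drops to a single bond. N10-N4 rises to a double bond, and so does N11-N2. C5-N10, C5-N11, N4-C1 and N2-C1 each drop to a single bond. What do you get? C1 and C5 become bridgeheads joined by three bridges of two atoms each: N2 and N11, N4 and N10, C8 and C7.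

Now to the path, with two conventions. Unless the sentence names something else, read every energy as electronic energy at B3LYP-D3(BJ)/def2-SVP in the gas phase and every barrier as measured from the complex of the two partners. Also, by bond order is meant the Wiberg bond order in the IAO basis. Keep your eye on C5-C7 and C1-C8 at this point of the path: once 25% of the stretch of the path in which the bonds change lies behind, the electronic energy at B3LYP-D3(BJ)/def2-SVP in the gas phase has come to 11.3 kcal/mol above the complex of the two partners; C5-C7 measures 2.49 Å (bond order 0.10), C1-C8 measures 2.46 Å (0.11). Where does the transition state lie? 57% of the stretch of the path in which the bonds change lies before the transition state. For that saddle point the calculation gives a barrier of 17.0 kcal/mol at B3LYP-D3(BJ)/def2-SVP in the gas phase, in electronic energy, above the complex of the two partners. Beside it stands a barrier of 18.1 kcal/mol at ωB97M-V/def2-TZVP//B3LYP-D3(BJ)/def2-SVP in the gas phase, in electronic energy, above the complex of the two partners. How far have the two forming bonds come at that saddle point? Early or late is judged here by the bond orders: on average the two forming bonds have come 41% of their way at the transition state (early under 40%, late over 60%), which makes it central; the place on the way, in per cent of the stretch, is a second measure. Do C5-C7 and C1-C8 change together, or one after the other? Along the path C5-C7 and C1-C8 change together. And bond by bond? C5-C7 reaches half of its change at 63% of the stretch of the path in which the bonds change, and C1-C8 reaches half of its change at 63% of that stretch. Along the path the bonds change in one stage.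

Return to C5-C7 and C1-C8 on the other side of the saddle point: once 76% of the stretch of the path in which the bonds change lies behind, the electronic energy at B3LYP-D3(BJ)/def2-SVP in the gas phase has come to 10.9 kcal/mol above the complex of the two partners; C5-C7 measures 1.92 Å (bond order 0.63), C1-C8 measures 1.91 Å (0.66). From the point at 76% of that stretch the energy has 24.1 kcal/mol yet to fall to the minimum at the product end of the path. For the step as a whole, the calculation arrives at a -13.2 kcal/mol reaction energy at B3LYP-D3(BJ)/def2-SVP in the gas phase, in electronic energy, between the minima at the two ends of the path. For steps of this kind the more reliable ωB97M-V/def2-TZVP puts the reaction energy about 6 kcal/mol lower than B3LYP-D3(BJ)/def2-SVP does, which would make it about -19 kcal/mol for this step.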